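Question: how does the allyl group of `[CH2:2]=[CH:8][CH2:6][O:3][c:10]1[cH:4][cH:1][cH:13][c:7](CC)[cH:5]1` pass from oxygen to the ring carbon C4, and where on that path does the energy peak?

The answer starts from the drawn structures. The reactant is a benzene ring that carries an allyloxy group on C10 and an ethyl group on C7. The oxygen O3 is joined to the methylene carbon C6, then comes C8, and the chain ends in the alkene carbon C2. C4 is the ring carbon next to C10, and it bears only a hydrogen. The ethyl group on C7 is bonded to none of the atoms whose links are made or cut. In the product `[CH2:6]=[CH:8][CH2:2][C@H:4]1[CH:1]=[CH:13][C:7](CC)=[CH:5][C:10]1=[O:3]` the allyl chain hangs on C4 through C2, and O3 has become a carbonyl oxygen on C10. One bond forms, C4-C2, and one bond breaks, O3-C6. C10-O3 rises to a double bond, and so does C6-C8, while C8-C2 drops to a single bond. Six of the labelled atoms make up the ring at the transition state, which has the chair shape.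

From the structures alone, a forecaster expected a single sigmatropic event with one transition state and no intermediate. The forecaster reasoned that the ring gives up its cyclic conjugation in this step, so that the transition state should be late. It reasoned that the cutting at oxygen would run ahead of the joining at carbon. For the height of the barrier the forecaster thought of the usual range for rearrangements of this type, and it expected the ethyl group to trim the value slightly.

Now the path itself, from the reactant end onward. Two conventions are needed: unless something else is named, an energy here is an electronic energy at B3LYP-D3(BJ)/def2-SVP in the gas phase, and a barrier is counted from the minimum at the reactant end of the path, and by bond order is meant the Wiberg bond order in the IAO basis. The thing to look at on the way up is the pair of distances at the two ends of the allyl chain: 25% into the stretch of the path in which the bonds change, the electronic energy at B3LYP-D3(BJ)/def2-SVP in the gas phase stands at 25.6 kcal/mol above the minimum at the reactant end of the path; C4-C2 is 2.46 Å long (bond order 0.12), O3-C6 is 1.77 Å long (0.67).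

Where is the top? According to the calculation, the transition state comes at 53% of the stretch of the path in which the bonds change. On its position among the bond changes, the blind forecast that the transition state would be late does not hold: judged by how far the bond changes have come, the transition state is central. The climb to this point comes out as a 33.8 kcal/mol barrier in electronic energy above the minimum at the reactant end of the path at B3LYP-D3(BJ)/def2-SVP in the gas phase. A single-point energy on the same geometries yields a 39.4 kcal/mol barrier in electronic energy above the minimum at the reactant end of the path at ωB97M-V/def2-TZVP//B3LYP-D3(BJ)/def2-SVP in the gas phase. Regarding the height, the blind forecast of 32.0 kcal/mol for the barrier in electronic energy above the minimum at the reactant end of the path at B3LYP-D3(BJ)/def2-SVP in the gas phase lies 1.8 kcal/mol under the calculated value and counts as a hit.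

Do the two ends of the chain change at once? In the computed structure, at the transition state, C4-C2 is less advanced than O3-C6. O3-C6 reaches half of its change at 40% of the stretch of the path in which the bonds change, whereas C4-C2 reaches half of its change at 61% of that stretch. The sequence: the blind forecast that O3-C6 would change before C4-C2 along the path holds: along the path O3-C6 changes before C4-C2. The forecast that the path would run in one stage holds: along the path the bonds change in one stage.

What remains is to see where carbon and oxygen stand at the product end of the stretch: 100% into the stretch of the path in which the bonds change, the electronic energy at B3LYP-D3(BJ)/def2-SVP in the gas phase stands at 17.8 kcal/mol above the minimum at the reactant end of the path; C4-C2 is 1.63 Å long (bond order 0.88), O3-C6 is 2.52 Å long (0.04).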